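Put yourself in the seat of somebody who sees only the two drawn molecules. The forecaster thought at once of a five-membered ring closing in one go, with both new sigma bonds expected in a single step. Let me name the players before we follow that thought: partner A is `C=CC[N+:5](=[CH2:4])[O-:2]`, which bears O2, C4 and N5, and partner B is `[CH:3]#[C:1]C(C)C`, which bears C1 and C3. On paper the bookkeeping is plain. C4-C1 forms, O2-C3 forms, the C4-N5 double bond drops to a single bond, and the product `C=CCN1CC(C(C)C)=CO1` is a ring of five atoms that keeps a double bond between the two former alkyne carbons.

How did the reasoning go on from there? The forecaster reasoned that the isopropyl group on C1 would push the greater orbital weight of the triple bond onto the terminal carbon C3. It reasoned that C3 would therefore rather bond to the carbon end of the other molecule, whereas the pairing at hand should be the opposite one. The forecaster judged that the branched group on C1 would also stand in the way of C4. It expected the meeting of two molecules to cost entropy, and it thought that the triple bond would resist bending. From all this the forecaster concluded that this pairing should be the harder of the two to reach.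

And the geometry? The forecaster argued that the carbon-carbon contact should usually run ahead of the carbon-oxygen contact. It expected the group on C1 to stretch the carbon-carbon distance somewhat, and it thought that the open C3 would let the oxygen come near. The two distances should then end up close to each other, with the carbon-carbon one expected to be the shorter. The forecaster inferred that such distances would place the saddle point in the middle of the path.

Now to the calculation, starting with the shape of the path: the path has a single stage. The reacting atoms form a ring of five atoms at the saddle point, and the optimised structure shows a single imaginary frequency of 414i cm-1. Where does the carbon-carbon contact stand? The saddle point has C4-C1 at 2.17 Å at the transition state. On this distance, the forecast of 2.22 Å for C4-C1 came out 0.05 Å too long, which counts as a hit. What about the oxygen end? Here the geometry shows O2-C3 at 2.13 Å. The forecast of 2.30 Å for O2-C3 came out 0.17 Å too long.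

Distances alone do not tell you how much bonding is there, and for that you need a convention: bond orders are Wiberg bond orders in the IAO basis and charges are IAO charges, at B3LYP-D3(BJ)/def2-SVP. With that in hand, C4-C1 has covered 35% of the way to its product bond order at the transition state, and O2-C3 has covered 29% of the way to its product bond order. You can also ask for one figure covering both bonds: on average the two forming bonds stand at 32% of their change in bond order. As for where on the path the saddle point lies, the blind forecast that the transition state would be central does not hold: the saddle point is early.

What does it cost to bring the two molecules into this arrangement? Before any energy, the convention: the level is ωB97M-V/def2-TZVP//B3LYP-D3(BJ)/def2-SVP in the gas phase and the energies are given in free energy (low modes after Grimme, 1 M), unless something else is named; a barrier is counted from the separated molecules. You can split the electronic climb into its parts, and the 12.2 kcal/mol of electronic energy to distort partner A, the 10.3 kcal/mol of electronic energy to distort partner B and the electronic interaction energy of -13.3 kcal/mol between them add up to the barrier of 9.2 kcal/mol in electronic energy above the separated molecules at B3LYP-D3(BJ)/def2-SVP in the gas phase. How high is the climb in the quantity that was asked for? The calculation finds a barrier in free energy (low modes after Grimme, 1 M) above the separated molecules at ωB97M-V/def2-TZVP//B3LYP-D3(BJ)/def2-SVP in the gas phase that comes to 27.3 kcal/mol. Regarding that height, the blind forecast of 28.0 kcal/mol for the barrier in free energy (low modes after Grimme, 1 M) above the separated molecules at ωB97M-V/def2-TZVP//B3LYP-D3(BJ)/def2-SVP in the gas phase came out 0.7 kcal/mol too high, which counts as a hit.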